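`[CH:4]#[N+:1][O-:7].c1ccc([C:2](c2ccccc2)=[S:6])cc1`

A single hydrogen sits on C4 of the nitrile oxide `C#[N+][O-]`, and two phenyl groups sit on C2 of thiobenzophenone, `S=C(c1ccccc1)c1ccccc1`; the reaction as drawn is `[CH:4]#[N+:1][O-:7].c1ccc([C:2](c2ccccc2)=[S:6])cc1>>c1ccc([C:2]2(c3ccccc3)[O:7][N:1]=[CH:4][S:6]2)cc1`. As drawn, from left to right, this step is a 1,3-dipolar cycloaddition of a nitrile oxide to a thiocarbonyl group. The nitrile oxide is a chain of three heavy atoms, C4, N1 and O7, with a triple bond between C4 and N1, a formal positive charge on N1 and a formal negative charge on O7. Thiobenzophenone carries no formal charges: its C2 is joined to sulfur S6 by a double bond and to one carbon of each phenyl ring by a single bond. The right-hand side is one neutral molecule, `[CH:4]1=[N:1][O:7][C:2](c2ccccc2)(c2ccccc2)[S:6]1`, built around a ring of five atoms that runs C2, O7, N1, C4, S6 and closes back on C2. Two new bonds appear on this side: C4-S6 forms between the hydrogen-bearing carbon and sulfur, and O7-C2 forms between oxygen and the carbon that bears the phenyl groups. No pair of atoms bonded on the left is separated on the right. S6-C2 drops to a single bond, and C4-N1, triple on the left, stands as a double bond in the ring. In the product, C2 has four single bonds, to O7, S6 and the two phenyl groups, while C4 is bonded to S6, N1 and hydrogen. The formal charges on N1 and O7 are absent from the product.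

One set of geometries, optimised at B3LYP-D3(BJ)/def2-SVP, serves both levels; by reaction energy is meant the difference between the separate, relaxed molecules of the two sides; the comparison is of electronic energies in the gas phase. For this step the calculation gives a reaction energy of -33.4 kcal/mol at B3LYP-D3(BJ)/def2-SVP and of -30.9 kcal/mol at B3LYP-D3(BJ)/def2-TZVP: a shift of +2.5 kcal/mol. Among the 74 steps counted for this class, the median shift is +2.2 kcal/mol and eight of ten fall between +1.0 kcal/mol and +3.1 kcal/mol; not among those counted, this step lies inside that span. For a further step of this class, the reaction energy at B3LYP-D3(BJ)/def2-TZVP is estimated as the one at B3LYP-D3(BJ)/def2-SVP plus 2.2 kcal/mol, usually to within 1.2 kcal/mol (how far that span reaches from its median); that margin is on the change of level alone; a margin of more than half the median (1.2 kcal/mol on 2.2 kcal/mol) leaves the sign of the shift settled in eight cases of ten and its size open between +1.0 kcal/mol and +3.1 kcal/mol: what carries over is which way, not how far. This step by the rule: -33.4 kcal/mol plus 2.2 kcal/mol comes to -31.2 kcal/mol; at B3LYP-D3(BJ)/def2-TZVP the calculation gives -30.9 kcal/mol; the difference, 0.3 kcal/mol, is inside the margin; the rule aside, 2.5 kcal/mol separates the value at B3LYP-D3(BJ)/def2-SVP from the value at B3LYP-D3(BJ)/def2-TZVP.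

How often such an estimate holds was counted on some computed cases of the class; for further cases it may hold less often.

On the same geometries the more reliable ωB97M-V/def2-TZVP gives this step a reaction energy of -41.8 kcal/mol.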